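Start with which groups sit where in this reaction: `C/[N:8]=[N+:6](\C)[N-:1]C(=O)C(F)(F)F.CC(=O)O[CH:4]=[CH2:9]>>CC(=O)O[C@@H:4]1[N:8](C)[N:6](C)[N:1](C(=O)C(F)(F)F)[CH2:9]1`. The left-hand molecule is a chain of three nitrogens. N8 carries a methyl group and is drawn with a double bond to N6. N6 carries the second methyl group and the formal plus charge. N1 carries the formal minus charge and, on its other side, a trifluoroacetyl group. The right-hand molecule is an alkene with two carbons. C4 carries the oxygen of an acetoxy group and one hydrogen. C9 is a methylene end with two hydrogens and no other group.

Now read across the arrow. N8 is bonded to C4 in the product, so this nitrogen, with its methyl group, ends up on the carbon with the acetoxy group. N1 is bonded to C9, so the nitrogen with the trifluoroacetyl group ends up on the methylene carbon. N6 stays in the middle of the chain, bonded to N8 and N1, with its methyl group in place and no bond to either carbon. The acetoxy group stays on C4 and the trifluoroacetyl group stays on N1, untouched by the change. The product as drawn holds a five-membered ring of three nitrogens in a row and two carbons. All three nitrogens are drawn neutral there, each with three single bonds, and C4 is a stereocentre bearing hydrogen, the acetoxy oxygen, N8 and C9.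

How high is the pass on the way to this ring? Energies are electronic, at B3LYP-D3(BJ)/def2-SVP; the barrier is counted from the complex of the two partners; each number in a solvent rests on single points at the gas-phase geometries and is set against the gas phase; 0.5 kcal/mol or less counts as about the same. For the endo saddle point on this path the calculation finds a barrier of 18.8 kcal/mol in the gas phase. With the conductor-like model, acetonitrile raises the barrier by 2.1 kcal/mol; toluene raises it by 1.1 kcal/mol. With SMD, acetonitrile raises the barrier by 1.0 kcal/mol; toluene lowers it by 0.3 kcal/mol: the second counts as about the same as in the gas phase. Between the conductor-like model and SMD the barrier differs most for toluene: by 1.4 kcal/mol, SMD's being the lower. The charges are IAO charges. The labelled atoms are N8, N6 and N1 of the nitrogen chain and C4 and C9 of the alkene: N8-C4 forms, N1-C9 forms, N8-N6 drops to a single bond and C4-C9 drops to a single bond. Signs aside, the labelled atoms bear 0.32 e less charge at the transition state than at the reactant end of the path. In every 100 steps computed alike whose labelled atoms bear over 0.10 e less charge, signs aside, at the transition state, acetonitrile in the conductor-like model lowers the barrier in 31, raises it in 34 and leaves it about the same in 35: this step belongs to the 34 with the higher barrier; in SMD acetonitrile raises this step's barrier. B3LYP-D3(BJ)/def2-SVP puts this step's gas-phase barrier too low: on the same geometries ωB97M-V/def2-TZVP gives 26.5 kcal/mol.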